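Two groups stand at the reacting atoms of `Br[C:2]#[N+:4][O-:8].FC(F)(F)[N:9]=[CH2:5]>>FC(F)(F)[N:9]1[C:2](Br)=[N:4][O:8][CH2:5]1`: a bromine atom on C2 and a trifluoromethyl group on N9. C5 is a methylene end with two hydrogen atoms, and N4 and O8 bear no substituent. The left partner, `[O-:8][N+:4]#[C:2]Br`, is a chain of bromine, C2, N4 and O8, with a triple bond between C2 and N4, a formal positive charge on N4 and a formal negative charge on O8. The right partner, `[CH2:5]=[N:9]C(F)(F)F`, holds a double bond between N9 and C5; the carbon of the trifluoromethyl group is attached to N9, and its three fluorine atoms stand two bonds away from N9. As drawn, from left to right, this step is a 1,3-dipolar cycloaddition of a nitrile oxide to an imine.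

The two ends of the chain, C2 and O8, meet the two atoms of the double bond of the imine. C2 pairs with N9 and O8 pairs with C5: C2-N9 forms and O8-C5 forms, and these are the two new bonds between the partners. In `FC(F)(F)[N:9]1[CH2:5][O:8][N:4]=[C:2]1Br` they close a ring of five atoms, running from N9 through C2, N4, O8 and C5 back to N9. N9-C5 drops to a single bond. C2-N4 is drawn triple in the nitrile oxide and double in the product. O8-N4 is drawn single on both sides, and the formal charges on N4 and O8 are absent from the product. No atom is lost, and every bond drawn in the partners is still present in the product.

The groups stay where they were. The bromine atom remains on C2, which now has N9 and N4 as its other neighbours. The trifluoromethyl group remains on N9, which now carries three single bonds, to that group, to C2 and to C5. C5 keeps its two hydrogen atoms and stands between O8 and N9. In the ring, N9 separates the carbon atoms C2 and C5 on one side, and N4 and O8 separate them on the other.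

At the saddle point the reacting atoms form a ring of five atoms, closed by the two forming bonds C2-N9 and O8-C5. The path from that point runs down to the complex of the partners at one end and to the product at the other.

Energies are electronic, at B3LYP-D3(BJ)/def2-SVP in the gas phase, counted from the complex of the two partners; how far a bond has come means the share made of its change in Wiberg bond order between the path's two ends. 12.1 kcal/mol is the barrier, -35.4 kcal/mol the reaction energy. The saddle point has C2-N9 at 2.14 Å (bond order 0.27) and O8-C5 at 2.17 Å (bond order 0.27). The 35 steps of its class, computed alike, have a median of 24% for how far the two forming bonds have come at the saddle point, and eight of ten lie between 20% and 27%; here it is 27% on the mean: this step lies at the upper edge of that span, within a point of its end. Cut in two at their median reaction energy, -33.2 kcal/mol, these steps part so: the more downhill half has its saddle points at a median of 23%, the other half at 25%: in this class the bonds have come less far at the saddle points of the more downhill steps; this step is of the more downhill half. Three classes computed alike, in the order of their median reaction energies, each with that median and with the median of how far the bonds have come at its saddle points: 88 steps of the kind an allylboration of an aldehyde: -35.9 kcal/mol, 38%; this step's own class, 35 steps: -33.2 kcal/mol, 24%; 36 steps of the kind a [2+2] cycloreversion of a beta-lactam to an alkene and an isocyanate: +13.8 kcal/mol, 66%. In this step's class the bonds have come within 4 points of the class's median in eight of ten or more of the steps: so much to allow for on a next step of the class; less far the more downhill that next step is.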